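`c1c(N)c(ccc1-n1nn[n:8][c:6]1[C:2](=[O:1])[NH:7][c:4]1[cH:3]cc(cc1Cl)-c1ccccc1S([NH2:9])(=O)=O)Cl`

A carbonyl oxygen and a tetrazole ring sit on C2, and a hydrogen and a chlorine-bearing aryl ring sit on N7. Here is the molecule, with C2-N7 as the bond to watch:

`c1c(N)c(ccc1-n1nn[n:8][c:6]1[C:2](=[O:1])[NH:7][c:4]1[cH:3]cc(cc1Cl)-c1ccccc1S([NH2:9])(=O)=O)Cl`

Keep an eye on N8, the tetrazole nitrogen bonded to C6, and on H9, the sulfonamide hydrogen out on the aryl arm. The motion is a rotation about the carbon-nitrogen bond in an N-aryl amide. In the form it leaves H7 stands on the side of O1, and in the form it reaches C4 does. The energies and geometries were taken from OrbMol v2, which is a neural network potential.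

The forecaster had a note on the starting form, the drawing and the kind of step, and no number. It took the start for the disfavoured cis-type amide, held in a shallow minimum with the aryl ring crowded against the tetrazole, and the end for the ordinary arrangement. The end, it reasoned, gained in several ways: H7 reached the lone pair of N8 and sat near the ortho chlorine, while the ring lay almost coplanar with the amide and the hydrogen on C3 touched O1. The repulsion between O1 and the ring nitrogens stayed in both forms, or was eased by a turn about C2-C6, so the forecaster called the step clearly downhill. For the barrier it weighed the broken conjugation between N7 and the carbonyl, strengthened by the electron-poor tetrazole and weakened by the aryl group competing for the lone pair. It then took a full barrier from the stable form and removed a share for starting from the strained form. At the saddle it pictured the nitrogen pyramidalising and losing double-bond character, with C2-N7 stretching.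

OrbMol v2 was built to copy ωB97M-V with def2-TZVPD. Now the calculation itself. Counting starts at the first minimum, with gas-phase electronic energy, unless said otherwise. The computation shows a saddle point 18.9 kcal/mol above the start in electronic energy and a free energy barrier of 17.0 kcal/mol at 298 K and one atmosphere (low modes after Grimme). A single starting conformer lies behind the barrier. The guess for the barrier in electronic energy, 13.0 kcal/mol, turned out 5.9 kcal/mol too low. The profile adds 17.3 kcal/mol in electronic energy for the reverse step. The end lies 1.6 kcal/mol above the start in electronic energy, and in free energy at 298 K, the end minus the start is 0.4 kcal/mol. The guess of -6.0 kcal/mol for end minus start in electronic energy turned out 7.6 kcal/mol too low.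

On to the geometry. C2-N7 moves from 1.36 Å in the form it leaves to 1.42 Å at the saddle and to 1.35 Å in the form it reaches. The guess for the axis at the transition state, 1.43 Å, ended up 0.01 Å too long. The angle sum at N7 is 358° in the form it leaves, about 345° in the transition structure and 359° in the form it reaches. C2-O1 measures 1.20 Å at the saddle point, against 1.21 Å in the form it leaves and 1.21 Å in the form it reaches, and C2-C6 moves from 1.50 Å in the form it leaves to 1.48 Å at the transition state and to 1.50 Å in the form it reaches. The torsion O1-C2-N7-H7 reads 73° in the transition structure, against about 15° in the form it leaves and about 175° in the form it reaches, and the torsion angle O1-C2-N7-C4 moves from about 180° in the form it leaves to -67° in the transition state and to about 5° in the form it reaches. At the transition state both groups on N7 lean toward O1, one on each face of the carbonyl plane. The distance H7···N8 goes from 3.9 Å through 3.4 Å in the transition state to 2.3 Å. In the form it leaves the contact H9···N8 is 2.3 Å, at the saddle point 5.6 Å, in the form it reaches 7.0 Å. C6-C2 turns as well on the way, and a turn about N7-C4 comes with the motion. In the form it leaves the twist about N7-C4 (zero when flat) is about 70°, at the transition state about 30°, in the form it reaches about 75°. The aryl ring thus ends up more twisted than the almost coplanar arrangement the forecaster expected. Just one of the two paths over the top was followed.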